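Which bonds have to be made and broken in `N[C:5](=O)[CH2:7][CH2:4]N>>N[CH:4]=[CH2:7].N[CH:5]=O`? You make C5-H4, and you break C4-H4 and C7-C5. A carbon-hydrogen bond forms, a carbon-carbon bond breaks, a carbon-hydrogen bond breaks and a carbon-carbon single bond becomes a double bond: this pattern the step shares with the other members of its class, steps that start from one molecule, all from two public data sets, all recomputed alike. Of a structure only the changing bonds, and which of them have an atom in common, decide on membership; 10 non-hydrogen atoms is the largest member's size. What are you starting from? The reactant is a single open-chain molecule, `N[CH2:4][CH2:7][C:5](N)=O`, an amide whose carbonyl carbon C5 carries the oxygen and an amino group. C5 is joined to the methylene carbon C7, and C7 is joined to C4. What sits at C4? An amino group, H4 and one other hydrogen, while C7 carries two hydrogens of its own. Which carbon takes H4? C5, at the other end of the three-carbon chain. At the saddle point the reacting atoms C4, C7, C5 and H4 form a ring of four atoms. What is new in the products? C7-C4 rises to a double bond, which gives `[CH2:7]=[CH:4]N`, vinylamine, with its amino group on C4 and a methylene end at C7. C5 now bears the former H4 where C7 stood, which gives `NC=O`, formamide. Geometries from B3LYP-D3(BJ)/def2-SVP; on them electronic energies in the gas phase, barriers from the minimum at the reactant end of the path. The barrier of this step: 77.5 kcal/mol at B3LYP/def2-SVP; 77.0 kcal/mol at B3LYP-D3(BJ)/def2-SVP; the move, -0.5 kcal/mol. Among the 309 steps of its class computed alike the median move is -0.2 kcal/mol; between -0.6 kcal/mol and +0.3 kcal/mol lie eight of ten: this step lies inside that span. In the median the class hardly moves, by -0.2 kcal/mol: what matters is the allowance; take the barrier at B3LYP/def2-SVP of a next step computed alike and add the median of its class; the barrier at B3LYP-D3(BJ)/def2-SVP should lie within 0.5 kcal/mol of that: of the steps counted, eight of ten or more bear that out. This step's own barriers, 77.5 kcal/mol at B3LYP/def2-SVP and 77.0 kcal/mol at B3LYP-D3(BJ)/def2-SVP, differ by 0.5 kcal/mol; adding the median gives 77.3 kcal/mol and leaves 0.3 kcal/mol: within the allowance. This step belongs to the 309 steps counted.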